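Let us put the two partners on the board, `C[C:9](C)=[S+:5][O-:8]` and `CC(C)[C:6]#[C:1]C`. In the first, sulfur S5 stands between C9 and O8, with a positive formal charge on S5 and a negative one on O8. C9 carries two methyl groups and is double-bonded to S5. In the second, C1 and C6 share the triple bond; C1 carries a methyl group and C6 carries an isopropyl group. We have two ends on one partner and two ends on the other, and there are two ways of joining them.

Path 1 is `C[C:9](C)=[S+:5][O-:8].CC(C)[C:6]#[C:1]C>>CC(C)[C:6]1=[C:1](C)[C:9](C)(C)[S:5][O:8]1`, and here C9-C1 and O8-C6 are the new bonds. Path 2 is `C[C:9](C)=[S+:5][O-:8].CC(C)[C:6]#[C:1]C>>CC(C)[C:6]1=[C:1](C)[O:8][S:5][C:9]1(C)C`, and here C9-C6 and O8-C1 are the new bonds. In each drawn product the ring holds five atoms: C1, C6, C9, S5 and O8. On both paths, as drawn, C9-S5 drops to a single bond, and the triple bond between C1 and C6 becomes a double bond. The paths differ in which alkyne carbon receives C9 and which receives O8.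

What would one expect from these structures alone? The forecaster reasoned that the two alkyl groups would polarise the triple bond slightly. It thought that the isopropyl group would be the somewhat better donor, and that this would nudge the larger coefficient of the accepting orbital toward C1, which is probably backwards, since a better donor on C6 would usually nudge it toward C6 itself. C9 was thought to be the more nucleophilic end of the dipole, probably mistakenly, since in a dipole of this kind that end is usually the oxygen. The forecaster inferred that C9 should pair with C1 and that O8 should pair with C6, the connectivity of path 1. The forecaster judged that the substituents would weigh even more than the electronics. The forecaster pictured the two methyl groups of C9 meeting the isopropyl group head-on on path 2. It argued that C9 should meet the methyl-bearing end on path 1, and that O8 should tolerate the isopropyl-bearing C6 much better. The forecaster expected that path 1 would have the lower barrier.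

Unless something else is named, an energy here is an electronic energy at ωB97M-V/def2-TZVP on geometries from B3LYP-D3(BJ)/def2-SVP in the gas phase, and a barrier is counted from the separated molecules. The blind forecast that path 1 would have the lower barrier does not hold: the barrier in electronic energy above the separated molecules at ωB97M-V/def2-TZVP//B3LYP-D3(BJ)/def2-SVP in the gas phase on path 2, 24.8 kcal/mol, and that on path 1, 24.9 kcal/mol, are about the same.

Now the gap between the two saddle points. The barrier in electronic energy above the separated molecules at ωB97M-V/def2-TZVP//B3LYP-D3(BJ)/def2-SVP in the gas phase of path 1 and that of path 2 lie 0.1 kcal/mol apart, which counts as about the same. Path 2 and path 1 lie too close to name a winner.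

Let us leave the barriers and look at the transition states themselves. In each, the reacting atoms form a ring of five atoms: C9, S5 and O8 from one partner, C1 and C6 from the other. A note on our terms comes next: the charges are IAO charges and the bond orders are of Wiberg's kind, in the IAO basis, at B3LYP-D3(BJ)/def2-SVP. As for the position on the path, the transition state is early in both paths. The two paths are about the same in the mean share of their change in bond order that the two forming bonds have made, the charge on C9, the charge on O8 and the synchronicity, all at the transition state.

We turn to the two alkyne carbons, whose roles swap between the paths. On path 1, C1 is the carbon receiving C9 and C6 is the one receiving O8. The transition state there has a charge of -0.11 e on C1 at the transition state of path 1 and a charge of 0.04 e on C6. On path 2 the roles pass over: C6 receives C9 and C1 receives O8. The transition state of this path carries a charge of -0.12 e on C6 at the transition state of path 2 and a charge of 0.04 e on C1.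

Now the closed rings, `CC1=C(C(C)C)OSC1(C)C` on path 1 and `CC1=C(C(C)C)C(C)(C)SO1` on path 2. The reaction energy in electronic energy between the separate, relaxed molecules of the two sides at ωB97M-V/def2-TZVP//B3LYP-D3(BJ)/def2-SVP in the gas phase on path 1, -46.5 kcal/mol, is lower than that on path 2, -44.5 kcal/mol.

For a second look at the barriers, the barrier in electronic energy above the separated molecules at B3LYP-D3(BJ)/def2-SVP in the gas phase on path 2, 15.2 kcal/mol, and that on path 1, 14.7 kcal/mol, are about the same.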